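`COC(C[CH2:1][C:4](=O)[N:5]=[N+:7]=[N-:6])OC>>COC(C[CH2:1][N:5]=[C:4]=O)OC.[N:7]#[N:6]`

`CN(C)C(=O)C[CH2:1][C:4](=O)[N:5]=[N+:7]=[N-:6]>>CN(C)C(=O)C[CH2:1][N:5]=[C:4]=O.[N:7]#[N:6]`

As drawn, from left to right, either reaction is a Curtius rearrangement.

One group is the whole change between the two structures, and it sits at the end of the carbon chain. The dimethoxymethyl member ends in a carbon bearing two methoxy groups and one hydrogen; the dimethylcarbamoyl member ends in a carbonyl carbon bearing a dimethylamino group. Everything else in the two reactants is drawn alike, so one description covers both. Each is an acyl azide. The carbonyl carbon C4 is bonded to N5, the start of the azide chain N5, N7, N6, with a formal plus on N7 and a formal minus on N6. On its other side, C4 is bonded to the methylene carbon C1. A second methylene links C1 to the changed group. Note for later: that group stands on no reacting atom but on a neighbour of one, with one carbon between it and C1. The bond changes are shared by both members: C1-N5 forms, C1-C4 breaks and N5-N7 breaks. C4-N5 rises to a double bond, and N6-N7 to a triple bond. The changed group keeps all its own bonds and stays on the chain. Each reaction gives an isocyanate, with N5 and C4 and its oxygen at the end of the chain, plus a nitrogen molecule made from N7 and N6.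

Which barrier is the lower is said only for gaps over 1.0 kcal/mol; the barriers are given at B3LYP-D3(BJ)/def2-SVP, in the gas phase, all of them; the zero of both barriers is the reactant at its lowest located minimum; the geometries come from B3LYP-D3(BJ)/def2-SVP for both kinds of energy, the harmonic frequencies from the same level; 298.15 K and 1 atm, ideal gas, are the conditions of the free energies. The dimethoxymethyl member comes to a barrier of 36.0 kcal/mol in electronic energy, the dimethylcarbamoyl member to one of 38.7 kcal/mol; the dimethoxymethyl member's is the lower by 2.7 kcal/mol. The barriers in free energy are 33.2 kcal/mol for the dimethoxymethyl member and 35.4 kcal/mol for the dimethylcarbamoyl member; between the two lies a gap of 2.2 kcal/mol, the dimethoxymethyl member being the lower. Going from electronic energy to free energy, the barrier of the dimethoxymethyl member moves by -2.8 kcal/mol, that of the dimethylcarbamoyl member by -3.3 kcal/mol; the gap between the two, counted as the dimethylcarbamoyl member's barrier less the dimethoxymethyl member's, changes from +2.7 kcal/mol to +2.2 kcal/mol, by 0.5 kcal/mol. Taking the counted pairs of the class together, 297 pairs of 203 reactions, a barrier's move has a median size of 3.7 kcal/mol, a gap's move one of 0.4 kcal/mol, and eight of ten gaps move by no more than 0.6 kcal/mol; among the 146 pairs with a called gap in electronic energy the order is the same in free energy for 126, the other way round for none and too close to call for 20; the count takes in this pair too. If a further pair of this class is in question, what the gap is in electronic energy serves as the estimate in free energy, and eight of ten stay within 0.6 kcal/mol of that; a single barrier is another matter: its median move, 3.7 kcal/mol, is at least twice the gap's, 0.4 kcal/mol; the 0.6 kcal/mol comes from the spread of the gaps' moves and says nothing of the error of the harmonic treatment. This pair's own move of the gap, 0.5 kcal/mol, lies within the 0.6 kcal/mol that covers eight cases of ten; the order of the two holds, with the dimethoxymethyl member the lower in electronic energy as in free energy.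

How often such an estimate holds was counted on some computed cases of the class; for further cases it may hold less often.

With the geometries unchanged, a better level, ωB97M-V/def2-TZVP, gives electronic barriers of 27.5 kcal/mol for the dimethoxymethyl member and 30.2 kcal/mol for the dimethylcarbamoyl member.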